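In `C/[C:4](=[CH:9]/[C:1](C(F)(F)F)=[O:8])[O:7][C:3](=O)c1ccncc1>>C[C:4](/[CH:9]=[C:1](/C(F)(F)F)[O:8][C:3](=O)c1ccncc1)=[O:7]` one bond has to be made, O8-C3, and one has to be broken, O7-C3. Both bonds end at the same carbon, C3, the carbonyl carbon of the ester group, which stands on a pyridine ring at the position across from the ring nitrogen. That group keeps its own carbonyl oxygen and its ring on both sides of the arrow; what changes is the oxygen that holds it. In `C/[C:4](=[CH:9]/[C:1](=[O:8])C(F)(F)F)[O:7][C:3](=O)c1ccncc1` C3 is held by O7, an oxygen on C4, and C4 also carries the methyl group. O8 is the ketone oxygen on C1, and C1 also carries the trifluoromethyl group. C9, the one carbon of the chain with a hydrogen, links C4 to C1, so O7 and O8 are the two ends of a chain of five atoms: O7, C4, C9, C1 and O8. As drawn, C4 and C9 share the double bond of the chain, and O7 stands on the same side of it as C1. In `C[C:4](=[O:7])/[CH:9]=[C:1](\[O:8][C:3](=O)c1ccncc1)C(F)(F)F` the roles of the two ends are exchanged: C3 is held by O8, O7 is the ketone oxygen on C4 beside the methyl group, and C1 carries the trifluoromethyl group and the ester oxygen. The double bond of the chain now joins C1 and C9, and O8 stands on the same side of it as C4. Four bonds of the chain also change order. C1-C9 rises to a double bond and C4-O7 rises to a double bond, while O8-C1 drops to a single bond and C9-C4 drops to a single bond. Both species are neutral, with no formal charge on any atom, and both hold the same atoms, so the step is an exchange within one molecule. The two drawings give the end points of these changes; the extent of each at the saddle point and their sequence stand outside what they show.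

Energies are electronic, at B3LYP-D3(BJ)/def2-SVP; the barrier is counted from the minimum at the reactant end of the path; each number in a solvent rests on single points at the gas-phase geometries and is set against the gas phase; 0.5 kcal/mol or less counts as about the same. For the passage of C3 from O7 to O8 the calculation gives a barrier of 15.3 kcal/mol in the gas phase. Acetonitrile raises the barrier by 0.7 kcal/mol in the conductor-like model and raises it by 0.5 kcal/mol in SMD: the second counts as about the same as in the gas phase. Toluene raises the barrier by 0.4 kcal/mol in the conductor-like model and raises it by 0.2 kcal/mol in SMD: both count as about the same as in the gas phase. Acetonitrile and toluene leave the barrier about where the other does, 0.3 kcal/mol apart, both in the conductor-like model. By charge is meant the IAO charge. The labelled atoms are, as drawn, the carbons C1, C3, C4 and C9 and the oxygens O7 and O8, and the bonds that change at them are O8-C3, which forms, O7-C3, which breaks, and C1-C9, C4-O7, O8-C1 and C9-C4, which change order. Signs aside, the labelled atoms bear 0.16 e more charge at the transition state than at the reactant end of the path. Take 100 steps computed alike whose labelled atoms bear over 0.10 e more charge, signs aside, at the transition state: acetonitrile in the conductor-like model lowers the barrier in 62 of them, leaves it about the same in 21 and raises it in 17; this step is among the 17 with the higher barrier; in SMD acetonitrile leaves this step's barrier about the same.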